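Notes to self on the fragmentation of `O=[CH:8][O:5][CH:4](O)O`. What the drawing shows: C4 carries two hydroxyl groups, the hydrogen H4 and the ester oxygen O5. O5 bridges C4 and the formyl carbon C8, and C8 has its own hydrogen and a carbonyl oxygen. The products are `O=C(O)O` and `C=O`.

Bookkeeping between the two drawings. C8-H4 forms. C4-H4 breaks. C8-O5 breaks. C4-O5 rises to a double bond. The reacting atoms C4, H4, C8 and O5 make a ring of four atoms at the transition state, so the hydrogen has to sit between two carbons that are both still tied to the same oxygen.

What would one guess from the structures alone? The forecaster pictured H4 as a hydride handed from C4 to C8. It reasoned that a four-membered hydride shift should be costly, since the hydrogen would bridge two carbons at a sharp angle while a carbon-oxygen sigma bond is undone. The forecaster argued that the two hydroxyl groups on C4 would stabilise positive character there and so would ease the departure of the hydride. It also thought the lone pairs of those hydroxyl groups would support the new carbonyl. The forecaster judged that the weak formaldehyde product would keep the step from being very favourable, so that the barrier should stay high. For the geometry it expected the hydrogen to sit roughly between the two carbons. The forecaster reasoned that C4 would push electron density into O5 (a mistake, since a carbon that loses a hydride draws density from the oxygen instead) and that C8 would pyramidalise on accepting the hydride, so the bond from C8 to O5 should be stretched a good deal. On that reasoning it expected the carbon-oxygen cleavage to be further along than the new bond to hydrogen.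

Now the geometry of the saddle point. The calculation gives C8-H4 at 1.38 Å and C4-H4 at 1.43 Å and C8-O5 at 1.68 Å at the transition state. For the new bond to hydrogen, the forecast of 1.40 Å for C8-H4 came out 0.02 Å too long, which counts as a hit. For the ester bond, the forecast of 1.90 Å for C8-O5 came out 0.22 Å too long. Comparing the two bonds to H4: C4-H4 at the transition state, 1.43 Å, is longer than C8-H4, 1.38 Å.

How far has each bond come? A definition to keep in mind: by bond order is meant the Wiberg bond order in the IAO basis, by charge the IAO charge, at B3LYP-D3(BJ)/def2-SVP on the data set's geometries. For the two bonds at C8, C8-H4 has made 48% of its change in bond order at the transition state, and C8-O5 has made 52% of its change in bond order. For the bond to the donor carbon, C4-H4 has made 59% of its change in bond order. The blind forecast that C8-O5 would be further along than C8-H4 at the transition state stays open: the calculation does not settle it. The calculation also gives a synchronicity of 0.95 at the transition state, and the saddle point is central. For the bond that becomes the carbonyl, the calculation gives C4-O5 with a bond order of 1.13 at the transition state.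

Is H4 really hydride-like at the saddle point? The calculation gives a charge of 0.03 e on H4, next to a charge of 0.62 e on C4 and a charge of 0.29 e on C8.

Then the energies, convention noted once: barriers are counted from the reactant as the data set optimised it on its own; unless something else is named they are given in electronic energy, in the gas phase, at B3LYP-D3/TZVP. The energies are the RGD1 data set's own, at B3LYP-D3/TZVP; the set assigned the saddle point to this reaction with a trained classifier and reports no path followed from it at a DFT level; bond orders and charges are ours, at B3LYP-D3(BJ)/def2-SVP on the data set's geometries. The calculation gives a barrier of 59.7 kcal/mol in electronic energy at B3LYP-D3/TZVP in the gas phase (above the reactant as the data set optimised it on its own). Set against that, the blind forecast of 40.0 kcal/mol for the barrier in electronic energy at B3LYP-D3/TZVP in the gas phase (above the reactant as the data set optimised it on its own) came out 19.7 kcal/mol too low. For the two sides the calculation gives a reaction energy of 18.2 kcal/mol in electronic energy at B3LYP-D3/TZVP in the gas phase (between the molecules of the two sides, each as the data set optimised it on its own). For the back reaction it gives a reverse barrier of 41.5 kcal/mol in electronic energy at B3LYP-D3/TZVP in the gas phase (above the separate products, each as the data set optimised it on its own).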